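`C[C:3]#[N+:7][CH2-:6].C[C:9]#[C:4]c1ccc(F)cc1>>C[C:3]1=[N:7][CH2:6][C:4](c2ccc(F)cc2)=[C:9]1C`

`[CH:3]#[N+:7][CH2-:6].C[C:9]#[C:4]c1ccc(F)cc1>>C[C:9]1=[C:4](c2ccc(F)cc2)[CH2:6][N:7]=[CH:3]1`

One class holds both reactions shown: taken from left to right as drawn, either one is a 1,3-dipolar cycloaddition of a nitrile ylide to an alkyne.

The methyl member and the hydrogen member start from one and the same alkyne, whose C9 bears a methyl group and whose C4 bears a fluorophenyl group with fluorine para to the triple bond. The other molecule on the left-hand side of each member is a nitrile ylide: a methylene end, C6, with a formal negative charge, is bonded to N7, which has a formal positive charge and a triple bond to C3. The right-hand side of each member is one neutral molecule. That molecule contains a five-membered ring with one nitrogen atom. Two bonds form in both members, C3-C9 and C6-C4, and no connection between atoms is gone. C9-C4, a triple bond on the left-hand side, is a double bond on the right-hand side, and the carbon-nitrogen triple bond of the ylide is a double bond there too. The one changed group is on C3: a methyl group in the methyl member, a hydrogen atom in the hydrogen member. On the left-hand side it is directly on this ylide carbon, an atom whose bonds change; on the right-hand side it is on the same atom, now a ring carbon joined to C9 and double-bonded to N7.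

Either member's reaction energy is a difference between the separate, relaxed molecules of the two sides: right-hand side less left-hand side; reactants and products keep the structures optimised at B3LYP-D3(BJ)/def2-SVP, at whichever level their energy is computed; lower means more negative or less positive, and a lower member is named only where the two differ by more than 1.0 kcal/mol; only the level changes; the reaction energies stay electronic and in the gas phase. The reaction energies at B3LYP/def2-SVP are -81.8 kcal/mol (the methyl member) and -81.8 kcal/mol (the hydrogen member), one and the same value to the tenth: no lower member is named. For the reaction energy at B3LYP-D3(BJ)/def2-SVP the calculation returns -90.7 kcal/mol for the methyl member and -89.5 kcal/mol for the hydrogen member, so that the methyl member lies 1.2 kcal/mol lower. The difference, the hydrogen member's reaction energy less the methyl member's, is itself a reaction energy: that of a formal exchange, the hydrogen member's reaction run forwards and the methyl member's run backwards. On going from B3LYP/def2-SVP to B3LYP-D3(BJ)/def2-SVP the reaction energy of the methyl member shifts by -8.9 kcal/mol, the one of the hydrogen member by -7.7 kcal/mol; the difference reads 0.0 kcal/mol at B3LYP/def2-SVP and +1.2 kcal/mol at B3LYP-D3(BJ)/def2-SVP and so changes by 1.2 kcal/mol. Within the class (175 counted pairs from 187 reactions), 0.9 kcal/mol is the median size of a difference's change, 7.1 kcal/mol that of a reaction energy's shift; in eight pairs out of ten the change is 1.7 kcal/mol or less; of 109 pairs with a lower member at B3LYP/def2-SVP, that member is still the lower at B3LYP-D3(BJ)/def2-SVP in 75, the other one in none, and the call is too close in 34; this pair was itself counted. In the case of one more pair from this class, estimate the difference at B3LYP-D3(BJ)/def2-SVP by the one at B3LYP/def2-SVP; eight times out of ten the two lie within 1.7 kcal/mol; the ranking is kept in 75 of 109 ranked pairs; one reaction energy alone shifts by 7.1 kcal/mol in the median, at least double the 0.9 kcal/mol of a difference; the accuracy of either level is not what these counts test. In this pair the difference changes by 1.2 kcal/mol, within the rule's 1.7 kcal/mol; at B3LYP/def2-SVP no lower member can be named, while at B3LYP-D3(BJ)/def2-SVP the methyl member lies lower.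

How often such an estimate holds was counted on some computed cases of the class; for further cases it may hold less often.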